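Which bonds change in `[H]/[N:6]=[CH:9]/NC=O>>O=CN[C-:9]=[NH2+:6]`, and how high is the barrier of this step?

The ring of atoms in which the bonds change holds three atoms at the saddle point: N6, C9 and H9. This step is classed by the bonds that change in it: a hydrogen-nitrogen bond forms and a carbon-hydrogen bond breaks; the other members are steps that start from one molecule, taken from two public data sets and computed anew, that share this pattern. The sorting looks at the changing bonds and at which of them share an atom, at nothing beyond in the molecule; the members hold up to 9 non-hydrogen atoms.

The reactant `[H]/[N:6]=[CH:9]/NC=O` is an open chain of five non-hydrogen atoms, neutral as drawn. N6 stands at one end of the chain, bears one hydrogen of its own and is joined to C9 by a double bond. C9 bears H9 and a single bond to a second nitrogen. That nitrogen bears one hydrogen and a formyl group, whose carbon holds a hydrogen and a double bond to oxygen. H9 is the atom shared by both bonds that are marked for change: N6-H9 forms, and C9-H9 breaks. N6 and C9 are direct neighbours in the chain. In the product `O=CN[C-:9]=[NH2+:6]`, N6 bears two hydrogens and a formal positive charge. C9 bears a formal negative charge and holds bonds to N6 and the second nitrogen alone. The two formal charges stand on neighbouring atoms of a molecule that is neutral overall.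

Both barriers count from the minimum at the reactant end of the path, at B3LYP-D3(BJ)/def2-SVP, with geometries and harmonic frequencies of that level, as an ideal gas at 298.15 K and 1 atm; in this class one molecule passes through the saddle point. Zero-point energy, thermal enthalpy and entropy all change on the way up; the first two changes, and minus the temperature times the third, make the electronic barrier a free energy of activation. In electronic energy the barrier is 78.2 kcal/mol, in free energy 74.9 kcal/mol: this step's correction comes to -3.3 kcal/mol. 197 steps of the class are counted: their median correction is -3.7 kcal/mol, and four of five run from -4.4 kcal/mol to -3.0 kcal/mol; this step's correction lies inside that range. To estimate a further step of this class, take 3.7 kcal/mol off its electronic barrier and expect to be within 0.7 kcal/mol, as for at least four in five counted steps. Applied here the rule yields 74.5 kcal/mol, the calculation 74.9 kcal/mol; that leaves 0.4 kcal/mol, which is inside the margin.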